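Note to self, groups first, as drawn in `[H]/N=[CH:7]/[NH:2]N/[CH:6]=[C:3](/C)N>>[H]/N=[CH:7]/[C@@:3](C)(N)[CH:6]1N[NH:2]1`: C3 carries a methyl group and an amino group, C6 is its double-bond partner and carries one hydrogen and the unlabelled nitrogen, and C7 carries one hydrogen and an imine nitrogen. The class of this step gathers steps that start from one molecule, drawn from two public data sets and recomputed alike, in each of which, as here, a carbon-carbon bond forms, a carbon-nitrogen bond forms, a carbon-nitrogen bond breaks and a carbon-carbon double bond becomes a single bond. The class takes in which changing bonds share an atom and leaves out all else in a structure; in size the members go up to 10 non-hydrogen atoms. The reactant is a single open chain with no ring in it: C7 is bonded to N2, N2 to the unlabelled nitrogen, and that nitrogen to C6. N2 and the unlabelled nitrogen each carry one hydrogen. The N2-C7 bond breaks, which takes the imine carbon off N2. C3-C7 forms, putting that imine carbon on C3. N2-C6 forms as well, and C3-C6 drops to a single bond. At the saddle point the reacting atoms form a ring of four atoms: C3, C7, N2 and C6. The product has a new three-membered ring made of C6, N2 and the unlabelled nitrogen, a diaziridine. C3 now bears four different groups, namely methyl, amino, the ring carbon C6 and the imine carbon C7, and it is drawn as a defined stereocentre. Barriers from the minimum at the reactant end of the path, in electronic energy, in the gas phase, on geometries optimised at B3LYP-D3(BJ)/def2-SVP. This step's barrier is 75.8 kcal/mol at B3LYP-D3(BJ)/def2-SVP and 72.3 kcal/mol at ωB97M-V/def2-TZVP: it moves by -3.5 kcal/mol. The 182 steps of its class computed alike show -1.7 kcal/mol in the median for that change, eight of ten between -3.8 kcal/mol and +2.4 kcal/mol: this step lies inside that span. The class moves by -1.7 kcal/mol in the median, by less than its allowance; on a single step the median may help or not; what carries over to a next step computed alike is the barrier at B3LYP-D3(BJ)/def2-SVP plus the class's median, with an allowance of 4.1 kcal/mol, as an estimate of the barrier at ωB97M-V/def2-TZVP: it held in eight of ten or more of these steps. Taken as it is, this step's barrier at B3LYP-D3(BJ)/def2-SVP misses the one at ωB97M-V/def2-TZVP by 3.5 kcal/mol; once the median is added the distance is 1.8 kcal/mol (the sum: 74.1 kcal/mol): within the allowance. This step is one of the 182 steps counted.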